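`CS(=O)(=O)[N:2]=[N+:3]=[N-:7].O=C[CH:1]=[CH2:8]`

A single group separates the two reactions: the substituent on C1 of the alkene is a formyl group in one member and a methyl group in the other. The formyl member is drawn as `CS(=O)(=O)[N:2]=[N+:3]=[N-:7].O=C[CH:1]=[CH2:8]>>CS(=O)(=O)[N:2]1[N:3]=[N:7][C@H:1](C=O)[CH2:8]1`. The methyl member carries the same partner `CS(=O)(=O)[N:2]=[N+:3]=[N-:7]` and differs at that one position, its alkene being `[CH2:8]=[CH:1]C`. In both members the nitrogen N2, which bears the sulfonyl group, and the terminal nitrogen N7 add across the carbon-carbon double bond. N2-C8 forms at the methylene end, N7-C1 forms at the substituted end, and a ring of five atoms closes. The varied group therefore sits directly on a reacting atom, the carbon that receives N7. Two questions are open. How high is the barrier in each member, and what happens at each of the two new bonds when the group on C1 is exchanged?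

Here the level is ωB97M-V/def2-TZVP//B3LYP-D3(BJ)/def2-SVP in the gas phase, energies are told in electronic energy and a barrier is measured from the separated molecules, save where something else is named. In the calculation, from the methyl member to the formyl member the barrier in electronic energy above the separated molecules at ωB97M-V/def2-TZVP//B3LYP-D3(BJ)/def2-SVP in the gas phase goes down by 2.8 kcal/mol, from 19.4 kcal/mol to 16.6 kcal/mol.

Attention now turns to the two transition states, where the reacting atoms form a ring of five atoms in each member. In the formyl member the arrangement is s-cis: the non-reacting carbonyl group on C1 has its oxygen on the same side of its bond to C1 as the double bond C8-C1. The bond that ends at the substituted carbon comes up for inspection, since the exchanged group stands there. How long is it at each saddle point? N7-C1 at the transition state of the formyl member, 2.30 Å, is longer than that bond at the transition state of the methyl member, 2.15 Å. And what of the bond at the methylene end? N2-C8 at the transition state of the formyl member, 1.99 Å, is shorter than that bond at the transition state of the methyl member, 2.18 Å. Each member can then be read on its own. In the methyl structure, N2-C8 at the transition state of the methyl member, 2.18 Å, and N7-C1, 2.15 Å, are about the same. In the formyl structure, N2-C8 at the transition state of the formyl member, 1.99 Å, is shorter than N7-C1, 2.30 Å.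

Bond orders are Wiberg bond orders in the IAO basis, at B3LYP-D3(BJ)/def2-SVP. How far has each new bond come by the saddle point? For the bond at the substituted carbon, the share of its change in bond order that N7-C1 has made at the transition state of the formyl member, 30%, is smaller than that at the transition state of the methyl member, 36%. For the bond at the methylene end, the share of its change in bond order that N2-C8 has made at the transition state of the methyl member, 33%, is smaller than that at the transition state of the formyl member, 44%. As for the position on the path, the transition state is early in both members. Then comes the end of the step, the closed ring: the reaction energy in electronic energy between the separate, relaxed molecules of the two sides at ωB97M-V/def2-TZVP//B3LYP-D3(BJ)/def2-SVP in the gas phase for the methyl member, -31.4 kcal/mol, is lower than that for the formyl member, -25.6 kcal/mol.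

Does the N7-C1 distance at the transition state go along with the barrier in this pair?

In this pair the lower barrier in electronic energy above the separated molecules at ωB97M-V/def2-TZVP//B3LYP-D3(BJ)/def2-SVP in the gas phase goes with the longer N7-C1 distance at the transition state.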